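Which bonds have to be made and broken in `Cl[C:2]#[N+:1][O-:9].C1C[C:5](=[O:7])C1>>Cl[C:2]1=[N:1][O:9][C:5]2(CCC2)[O:7]1`? The step drawn here, read from left to right, is a 1,3-dipolar cycloaddition of a nitrile oxide to a carbonyl group.

C2-O7 and O9-C5 are the two bonds that form. Nothing is broken outright. C2-N1 is drawn as a triple bond in the reactant and as a double bond in the product. O7-C5 drops to a single bond. O9 and N1 are joined by a single line on both sides of the arrow.

Which molecule brings which atoms? `[O-:9][N+:1]#[C:2]Cl` brings C2, N1 and O9 as a chain of three heavy atoms with a chlorine atom at one end: the chlorine sits on C2, C2 is bonded to N1, and N1 is bonded to O9. N1 carries a positive formal charge and O9 a negative one. O9 is the terminal atom and bears nothing else.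

`[O:7]=[C:5]1CCC1` brings C5 and O7. It is cyclobutanone, a four-membered ring of C5 and three methylene carbons. O7 is the carbonyl oxygen on C5, and the two ring neighbours of C5 are methylene groups.

Which ends meet? C2 meets O7, and O9 meets C5. At the saddle point the reacting atoms form a ring of five atoms.

What is new in `Cl[C:2]1=[N:1][O:9][C:5]2(CCC2)[O:7]1`? A five-membered ring runs through C2, N1, O9, C5 and O7, and it carries no formal charges. C2 bears the chlorine atom, and C5 is a spiro centre shared with the four-membered ring, bearing both O7 and O9.

Electronic energies in the gas phase, barriers from the separated molecules; both levels on geometries from B3LYP-D3(BJ)/def2-SVP. 14.0 kcal/mol at M06-2X/def2-TZVP, 10.5 kcal/mol at ωB97M-V/def2-TZVP: this step's barrier moves by -3.5 kcal/mol between the two. The 42 steps of its class computed alike show -3.3 kcal/mol in the median for that change, eight of ten between -3.6 kcal/mol and -2.8 kcal/mol: this step lies inside that span. A next step of this class computed alike: its barrier at M06-2X/def2-TZVP plus the class's median, give or take 0.5 kcal/mol, is what to expect at ωB97M-V/def2-TZVP: it held in eight of ten or more of these steps. This step's own sum, 10.7 kcal/mol, misses its barrier at ωB97M-V/def2-TZVP by 0.2 kcal/mol: within the allowance; with nothing added the two barriers lie 3.5 kcal/mol apart; this step is one of the 42 steps counted.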